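Let us name the bonds that change, with the step drawn on the board: `CO[C@H:9]1[C:3](=O)[CH:7]=[C:8]1C1CCCC1>>CO/[CH:9]=[C:8](/C1CCCC1)[CH:7]=[C:3]=O`. C3-C9 breaks. C3-C7 rises to a double bond, C8-C9 rises to a double bond, and C7-C8 drops to a single bond. The reactant on the left carries a four-membered ring with a ketone in it. C3 holds the ketone oxygen, C9 holds the methoxy group and a hydrogen, C8 holds the cyclopentyl group, and C7 holds a hydrogen. On the right the ring is gone, and C3 has double bonds to its oxygen and to C7. As drawn, from left to right, this step is an electrocyclic ring opening of a cyclobutenone to a vinylketene.

Our questions are plain ones. How high is the barrier above the reactant? What becomes of that height as we walk from the bare electronic energy through the other kinds of energy that chemists quote? And where does the step end, measured against where it began?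

Before we write any number on the board, we agree on the convention: energies are given in electronic energy at ωB97M-V/def2-TZVP//B3LYP-D3(BJ)/def2-SVP in the gas phase, unless something else is named, and a barrier is counted from the reactant at its lowest located minimum. We start with the bare energy, and the step has to clear a barrier in electronic energy above the reactant at its lowest located minimum at ωB97M-V/def2-TZVP//B3LYP-D3(BJ)/def2-SVP in the gas phase that comes to 38.8 kcal/mol. Now we add the zero-point energy, and the calculation arrives at a barrier in electronic energy with zero-point energy above the reactant at its lowest located minimum at ωB97M-V/def2-TZVP//B3LYP-D3(BJ)/def2-SVP in the gas phase that comes to 36.3 kcal/mol. Next we go over to enthalpy, where the step shows a barrier in enthalpy above the reactant at its lowest located minimum at ωB97M-V/def2-TZVP//B3LYP-D3(BJ)/def2-SVP in the gas phase that comes to 36.6 kcal/mol. Free energy is the next entry on our board, and the harmonic treatment gives us a barrier in free energy (harmonic, 1 atm) above the reactant at its lowest located minimum at ωB97M-V/def2-TZVP//B3LYP-D3(BJ)/def2-SVP in the gas phase that comes to 35.2 kcal/mol. The low modes are the next thing we change, and treated after Grimme they bring us to a barrier in free energy (low modes after Grimme, 1 atm) above the reactant at its lowest located minimum at ωB97M-V/def2-TZVP//B3LYP-D3(BJ)/def2-SVP in the gas phase that comes to 35.8 kcal/mol.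

One choice remains on this walk. The standard state of a free energy for a dissolved species is the reference concentration at which that species is counted, a fixed amount per volume in place of a fixed pressure. With that reference, the harmonic treatment shows a barrier in free energy (harmonic, 1 M) above the reactant at its lowest located minimum at ωB97M-V/def2-TZVP//B3LYP-D3(BJ)/def2-SVP in the gas phase that comes to 35.2 kcal/mol. The treatment of the low modes at the same reference shows a barrier in free energy (low modes after Grimme, 1 M) above the reactant at its lowest located minimum at ωB97M-V/def2-TZVP//B3LYP-D3(BJ)/def2-SVP in the gas phase that comes to 35.8 kcal/mol.

That leaves the other end of the path, the open-chain product `CO/C=C(\C=C=O)C1CCCC1`. The step has a reaction energy of -7.2 kcal/mol in electronic energy between the minima at the two ends of the path at B3LYP-D3(BJ)/def2-SVP in the gas phase. The calculation finds a reaction energy of -3.9 kcal/mol in electronic energy between the minima at the two ends of the path at ωB97M-V/def2-TZVP//B3LYP-D3(BJ)/def2-SVP in the gas phase.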